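In `C[N:9](C)[C:5][CH2:3]Oc1ccccc1>>C[N:9](C)/[CH:5]=[CH:3]\Oc1ccccc1`, the bond to be made is H3-C5 and the bond to be broken is H3-C3.

As drawn, from left to right, this step is a 1,2-shift of hydrogen in a singlet carbene.

What is the reactant? It is one neutral molecule, with a chain of two carbons between a nitrogen and an oxygen. C5 is the carbene carbon: it has two neighbours, N9 and C3, and carries no hydrogen. N9 bears two methyl groups, and C5 is its third neighbour. C3 is a methylene carbon: it holds H3, a second hydrogen that has no label, and the oxygen of a phenoxy group. That oxygen links C3 to a six-membered phenyl ring.

Where does the hydrogen start and end? H3 starts on C3 and ends on C5. C3 and C5 are directly bonded, so H3 passes between neighbouring atoms. The second hydrogen on C3 stays where it is drawn, and so do the oxygen, the two methyl groups and the phenyl ring.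

What happens to the bond between the two carbons and to the one at nitrogen? C3-C5 rises to a double bond. N9-C5 is drawn as a single bond in both structures.

What is new in the product? The new bond H3-C5 gives the former carbene carbon a hydrogen, and the double bond joins C3 to C5. C5 now bears the former H3 and N9, and C3 bears one hydrogen and the phenoxy oxygen. As drawn, N9 and that oxygen stand cis across the double bond.

Does a ring form or open? The phenyl ring is the one ring drawn on either side, and it is the same in both. Reactant and product are isomers, with one molecule on each side.

Counted from the reactant at its lowest located minimum; in this class one molecule passes through the saddle point; all at B3LYP-D3(BJ)/def2-SVP, geometries and harmonic frequencies too, as an ideal gas at 298.15 K and 1 atm. Added here are the changes in zero-point energy and thermal enthalpy and the entropy term, which is minus the temperature times the change in entropy. This reaction's barrier: 26.2 kcal/mol in electronic energy, 22.6 kcal/mol in free energy; the correction is -3.6 kcal/mol. One molecule keeps its translation and nearly all its rotation: the entropy term alone comes to -0.6 kcal/mol.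

117 reactions of the class are counted: their median correction is -1.6 kcal/mol, and four of five run from -2.6 kcal/mol to -0.8 kcal/mol; here it lies under that range. For a further reaction of the class: its electronic barrier less 1.6 kcal/mol, margin 1.0 kcal/mol: enough in at least four of five counted reactions. 26.2 kcal/mol less 1.6 kcal/mol leaves 24.6 kcal/mol; computed: 22.6 kcal/mol; the gap, 2.0 kcal/mol, lies outside the margin.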